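State which bonds are made and which are changed in the step `C1CC1/[CH:5]=[S+:3]/[O-:8].C[C:9]#[C:1]Br>>C[C:9]1=[C:1](Br)[C@@H:5](C2CC2)[S:3][O:8]1`, and what its barrier comes to in two kinds of calculation. The step drawn here, read from left to right, is a 1,3-dipolar cycloaddition of a sulfine (a thiocarbonyl oxide) to an alkyne. Two bonds have to be made: C5-C1 and O8-C9. C5-S3 drops to a single bond, and C1-C9, a triple bond in the alkyne, drops to a double bond. O8-S3 is drawn single on both sides of the arrow, so the drawing shows no change there. The reacting end of the sulfine `[O-:8]/[S+:3]=[CH:5]/C1CC1` is the chain C5, S3, O8, with S3 bonded to both of the others. C5 carries one hydrogen and a cyclopropyl group, a three-membered carbon ring whose bonds stand on neither side of the list of changes. S3 bears a formal positive charge and O8 a formal negative charge, and the molecule as a whole is neutral. The alkyne `C[C:9]#[C:1]Br` has two different ends: C1 bears a bromine atom and C9 a methyl group. The new bonds therefore join the bromine-bearing carbon C1 to C5, and the methyl-bearing carbon C9 to O8. At the saddle point the reacting atoms form a ring of five atoms. New in the product `C[C:9]1=[C:1](Br)[C@@H:5](C2CC2)[S:3][O:8]1` is a five-membered ring of C5, C1, C9, O8 and S3, free of formal charges, in which C5 is a stereocentre bearing its hydrogen and its cyclopropyl group. Counted from the separated molecules: electronic energies, gas phase, geometries from B3LYP-D3(BJ)/def2-SVP throughout. The barrier of this step: 20.2 kcal/mol at B3LYP/def2-SVP; 10.5 kcal/mol at B3LYP-D3(BJ)/def2-SVP; the move, -9.7 kcal/mol. Eight of ten of the 511 steps of its class computed alike show a move between -10.6 kcal/mol and -6.8 kcal/mol, with a median of -8.9 kcal/mol: this step lies inside that span. The barrier at B3LYP/def2-SVP with the class's median added came within 2.1 kcal/mol of the barrier at B3LYP-D3(BJ)/def2-SVP in eight of ten or more of these steps: allow for as much on a next step of the class. Tried on this step: 11.3 kcal/mol expected, 10.5 kcal/mol found at B3LYP-D3(BJ)/def2-SVP: off by 0.8 kcal/mol, inside the allowance. A basis as small as def2-SVP describes oxidised sulfur poorly. With the geometries unchanged, a better level, ωB97M-V/def2-TZVP, gives this step a barrier of 20.3 kcal/mol.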